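Which groups sit at the reacting atoms of `CN(C)C(=O)[C:3](/[CH:6]=[CH:8]\[CH:7]=[CH:9]\C)=[C:2]=O>>CN(C)C(=O)[C:3]1=[CH:6][CH:8]=[CH:7][C@H:9](C)[C:2]1=O`?

C2 is the ketene carbon: it bears the oxygen and is doubly bonded to C3. C3 carries the dimethylamide group and the open chain of C6, C8, C7 and C9, in which C6-C8 and C7-C9 are drawn as double bonds. C9, at the end of that chain, bears one hydrogen and a methyl group.

As drawn, from left to right, this step is a six-electron ring closure of a dienylketene to a cyclohexa-2,4-dienone.

Which bonds change between the labelled atoms? C2-C9 forms. C2-C3 drops to a single bond, as do C6-C8 and C7-C9. C3-C6 rises to a double bond, and so does C8-C7.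

What is new in the product? The new bond closes a ring of six carbon atoms. C2 is now a ring ketone carbon, flanked by C3, which keeps the dimethylamide group on a ring double bond, and by C9. C9 now bears four different substituents, its hydrogen and methyl group among them, and is drawn as a stereocentre.

The geometries come from B3LYP-D3(BJ)/def2-SVP; the barriers, electronic energies in the gas phase, count from the reactant at its lowest located minimum. From B3LYP/def2-SVP to B3LYP-D3(BJ)/def2-SVP this step's barrier goes from 11.9 kcal/mol to 9.1 kcal/mol: by -2.8 kcal/mol. In its class, 115 steps computed alike, the same change comes to -2.0 kcal/mol in the median and to between -3.6 kcal/mol and -1.0 kcal/mol in eight of ten: this step lies inside that span. For a next step of this class computed alike, add the class's median to its barrier at B3LYP/def2-SVP and allow 1.6 kcal/mol either way for the barrier at B3LYP-D3(BJ)/def2-SVP: it held in eight of ten or more of these steps. Left as it stands, this step's 11.9 kcal/mol at B3LYP/def2-SVP lies 2.8 kcal/mol from its barrier at B3LYP-D3(BJ)/def2-SVP; adding the median gives 9.9 kcal/mol and leaves 0.8 kcal/mol: within the allowance. This step is itself among the 115 steps counted.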